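Reacting atoms as drawn, with the groups on them, noted for my own later use: `C[B:4](C)[CH2:2][C:8](c1ccc(C(F)(F)F)cc1)=[O:6]>>C[B:4](C)[O:6][C:8](c1ccc(C(F)(F)F)cc1)=[CH2:2]`. The step drawn here, read from left to right, is a 1,3-shift of boron from carbon to oxygen in an alpha-boryl ketone.

Reading the left side: B4 carries two methyl groups and C2, three carbon neighbours in all, and the drawing gives it no formal charge. C2 is a methylene carbon with two hydrogens, and it links B4 to C8. C8 is the carbonyl carbon, with a double bond to O6, a single bond to C2 and a single bond to a six-membered benzene ring. That ring carries the trifluoromethyl group para to C8. O6 has C8 as its one neighbour on this side. The labelled atoms make an open chain, B4, C2, C8, O6, with B4 and O6 at its two ends and unbonded to each other. The molecule is neutral, and the right side is an isomer of it.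

Four bonds between labelled atoms change in this one step. B4-O6 forms and B4-C2 breaks, which leaves B4 bearing two methyl groups and O6. C2-C8 rises to a double bond, and C2 ends as a terminal methylene that keeps its two hydrogens. C8-O6 drops to a single bond, and O6 now links C8 to B4. The two methyl groups, the benzene ring and the trifluoromethyl group keep their places as drawn.

Both barriers count from the reactant at its lowest located minimum, at B3LYP-D3(BJ)/def2-SVP in the gas phase, with geometries and harmonic frequencies of that level; in this class one molecule passes through the saddle point. Vibrations keep half a quantum each even at absolute zero: the zero-point energy; its change on the way to the saddle point goes into the barrier. 9.7 kcal/mol in electronic energy, 9.7 kcal/mol with zero-point energy: a correction of 0.0 kcal/mol. Over 59 counted reactions of the class: a median of -0.8 kcal/mol, -2.0 kcal/mol to -0.1 kcal/mol for four in five. For a further reaction of the class: its electronic barrier less 0.8 kcal/mol, margin 1.2 kcal/mol: enough in at least four of five counted reactions. Here: 9.7 kcal/mol less 0.8 kcal/mol leaves 8.9 kcal/mol, against 9.7 kcal/mol computed: 0.8 kcal/mol apart, inside the margin.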